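Start with `C[N-:8][N+:1]#[C:2]c1ccc(Cl)cc1`. A methyl group sits on N8, which carries the negative formal charge. N8 is joined to N1, which carries the positive formal charge, and N1 is joined by a triple bond to C2. C2 bears a chlorophenyl ring. In `c1csc([CH:9]=[O:3])c1` the carbonyl carbon C9 bears a hydrogen and a thiophene ring, and O3 is joined to C9 by a double bond and to nothing else.

Put side by side, the two molecules give this step: `C[N-:8][N+:1]#[C:2]c1ccc(Cl)cc1.c1csc([CH:9]=[O:3])c1>>C[N:8]1[N:1]=[C:2](c2ccc(Cl)cc2)[O:3][C@@H:9]1c1cccs1`. The step drawn here, read from left to right, is a 1,3-dipolar cycloaddition of a nitrile imine to a carbonyl group.

Reading across the arrow, C2-O3 and N8-C9 are the two new bonds, and they close a ring made of N8, N1, C2, O3 and C9. O3-C9 drops to a single bond. C2-N1 is drawn triple on the left and double on the right. N8-N1 is drawn single on both sides. The methyl group stays on N8, the chlorophenyl ring on C2, and the thiophene ring on C9.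

Following the path takes energies and bond orders. Unless something else is named, an energy here is an electronic energy at B3LYP-D3(BJ)/def2-SVP in the gas phase and a barrier is counted from the complex of the two partners. The bond orders are of Wiberg's kind, in the IAO basis and the charges are IAO charges. What are the distances C2-O3 and N8-C9 at the opening of the stretch in which they change, and what is the energy there? The point at 1% of the stretch of the path in which the bonds change has an electronic energy at B3LYP-D3(BJ)/def2-SVP in the gas phase of 5.1 kcal/mol above the complex of the two partners, with 2.65 Å for C2-O3 (bond order 0.03), 2.57 Å for N8-C9 (0.08).

Where does the transition state lie? The transition state comes at 47% of the stretch of the path in which the bonds change.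

How high does it stand? The calculation finds a barrier that comes to 10.8 kcal/mol above the complex of the two partners, in electronic energy at B3LYP-D3(BJ)/def2-SVP in the gas phase, and beside it stands a barrier that comes to 10.6 kcal/mol above the complex of the two partners, in electronic energy at ωB97M-V/def2-TZVP//B3LYP-D3(BJ)/def2-SVP in the gas phase.

How far have the two forming bonds come at the transition state? The two forming bonds have made 27% of their change in bond order at the transition state, on average: by that measure (under 40% early, over 60% late) it is early; where it lies on the way, in per cent of the stretch, is another measure. Along the path the bonds change in one stage.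

The atoms N8, C9, C2 and O3 are still to be followed beyond the transition state. What do C2-O3 and N8-C9 show at a point beyond it? The point at 76% of the stretch of the path in which the bonds change has an electronic energy at B3LYP-D3(BJ)/def2-SVP in the gas phase of 5.5 kcal/mol below the complex of the two partners, with 1.69 Å for C2-O3 (bond order 0.72), 1.81 Å for N8-C9 (0.70). The point at 76% of that stretch is not the path's end: its energy stands 34.9 kcal/mol above the minimum at the product end of the path. The step has a -40.4 kcal/mol reaction energy between the minima at the two ends of the path, in electronic energy at B3LYP-D3(BJ)/def2-SVP in the gas phase. For steps much like this one the more reliable ωB97M-V/def2-TZVP puts the reaction energy about 10 kcal/mol lower than B3LYP-D3(BJ)/def2-SVP does, which would make it about -50 kcal/mol for this step.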